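Which bonds are made and broken in `C[C:7](=[CH2:3])[C-:9](C#N)[N+:8](C)=[CH2:2]>>C[C:7]1=[C:9](C#N)[N:8](C)[CH2:2][CH2:3]1`, and what margin belongs on a further step of its class? The step drawn here, read from left to right, is a 1,5-electrocyclisation of a C-vinyl azomethine ylide. The one bond to be made is C2-C3, a new single bond between the two methylene ends; the drawing shows no bond broken outright. In the reactant, C2 is a methylene end doubly bonded to N8, which carries a methyl group and the formal positive charge. C9 carries the formal negative charge and the cyano group, and stands between N8 and C7. C7 bears a methyl group and is doubly bonded to C3, the other methylene end. On the product side, N8-C2 drops to a single bond, C7-C3 drops to a single bond, and C9-C7 rises to a double bond. The product is a neutral five-membered ring with one nitrogen. Its carbon-carbon double bond bears the cyano group at the end next to the nitrogen and a methyl group at the other end. The geometries come from B3LYP-D3(BJ)/def2-SVP and stay the same at both levels; a reaction energy is the difference between the reactant and the product, each at its lowest located minimum; electronic energies in the gas phase are used throughout. The reaction energy of this step is -37.9 kcal/mol at M06-2X/def2-TZVP, -41.7 kcal/mol at ωB97M-V/def2-TZVP: the reaction energy shifts by -3.8 kcal/mol. Over 169 counted steps of this class, the median shift is -3.5 kcal/mol, with eight of ten between -4.4 kcal/mol and -2.1 kcal/mol; this step is among those counted and lies inside that span. On a further step of the class, the class's rule gives that step's reaction energy at ωB97M-V/def2-TZVP as the one at M06-2X/def2-TZVP less 3.5 kcal/mol, give or take 1.4 kcal/mol, as far as that span reaches from the median; such a margin covers the move from one level to the other and says nothing of the error left at the second. Worked on this step, -37.9 kcal/mol less 3.5 kcal/mol makes -41.4 kcal/mol; at ωB97M-V/def2-TZVP the calculation gives -41.7 kcal/mol, 0.3 kcal/mol away, inside the margin; taken over unchanged, the value at M06-2X/def2-TZVP would lie 3.8 kcal/mol from the one at ωB97M-V/def2-TZVP.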